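Look at this step with me: `c12c(c(c(oc2c(C)c(O[C@@H]2OC(C)(C)[C@@H]([C@@H](OC(c3[nH]c(C)cc3)=O)[C@H]2O)OC)cc1)=O)/[C:2]([O:4][CH2:5][CH:1]=[CH2:7])=[CH:6]/SC)O>>[CH2:5]=[CH:1][CH2:7][C@@H:6](SC)[C:2](=[O:4])c1c(oc2c(c1O)ccc(c2C)O[C@H]1[C@H](O)[C@H](OC(=O)c2[nH]c(C)cc2)[C@@H](OC)C(C)(C)O1)=O`

The forecaster pictured a six-atom array running from C6 through C2, O4, C5 and C1 to C7. The step is a Claisen shift of an allyl enol ether.

Now read the drawing as you would at the board. In the reactant, C2 carries O4 and a double bond to C6, and C6 bears the methylthio group. O4 is joined to C5 of the allyl chain, and the double bond of that chain stands between C1 and C7. In the product, C7 is bonded to C6, and O4 and C5 are no longer bonded. C2 and O4 are doubly bonded there, C2 and C6 are singly bonded, and the double bond of the chain stands between C1 and C5.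

What should the groups on that array do to the barrier? The forecaster reasoned that the electron-poor coumarin ring on C2 should stabilise the oxygen-bearing fragment, so O4 should leave C5 more easily. It thought that the neighbouring ring hydroxyl group should add a contact to O4, and that contact should strengthen as O4 gains carbonyl character. The forecaster mistakenly argued that the methylthio group on C6 should make C6 more nucleophilic as a donor (a π donor does that for the far carbon, here C2), but it also judged that this group should cost some conjugation with the vinyl unit. The forecaster concluded that the barrier should lie below that of the unsubstituted parent ether.

And what about the two bonds at the transition state? The forecaster pictured bond breaking ahead of bond making there. It reasoned that the stabilised oxygen-bearing fragment should stretch C5-O4 further than in the parent, while it expected C7-C6 to remain long.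

So you have two questions to put to the calculation: how high, and how long?

Both geometries and energies stem from OrbMol v2, which is a neural network potential. Gas-phase electronic energy is meant, counted from the minimum on the reactant side, save where noted.

How high, then? The computed step has a barrier of 23.1 kcal/mol. The blind forecast of 24.0 kcal/mol for the barrier lies 0.9 kcal/mol over the calculated value. The same step comes with a reaction energy of -26.5 kcal/mol between the path's two minima. The path was followed from one starting conformer.

Turn now to the bonds themselves. Bond orders are of Wiberg's kind, computed with GFN2-xTB. For the bond that breaks and the bond that forms, the calculation gives a bond order of 0.39 for C5-O4 at the saddle point and a bond order of 0.24 for C7-C6. Around C2, you find a bond order of 1.31 for O4-C2 and a bond order of 1.40 for C2-C6. The allyl chain shows a bond order of 1.40 for C1-C5 and a bond order of 1.56 for C7-C1.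

How long are the two bonds? Take the carbon-oxygen bond, and look at the optimised reactant, with C5-O4 at 1.45 Å at the reactant end of the path. The saddle point has a C5-O4 length of 1.97 Å at the saddle. The forecast of 2.00 Å for C5-O4 is 0.03 Å longer than the calculated value.

What of the carbon-carbon bond? The optimised product has a C7-C6 separation of 1.55 Å in the path's last minimum. The saddle point shows a C7-C6 distance of 2.35 Å at the transition state. The forecast of 2.35 Å for C7-C6 is exactly the calculated value. The potential was built to copy ωB97M-V in def2-TZVPD. To match DFT on similar steps, the energy of the saddle point was lowered by three tenths of a kcal/mol.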